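Notes on this one, starting from the drawing: `CC(=O)/[CH:4]=[CH:1]/[C:8](C)(C)[S:7][C:9]#[N:6]>>CC(=O)[C@H:4]([CH:1]=[C:8](C)C)[N:6]=[C:9]=[S:7]`. C8 carries two methyl groups and the sulfur S7. S7 carries the cyano carbon C9, and C9 is triple-bonded to N6. C8 is joined to the alkene carbon C1, and the other alkene carbon, C4, bears the carbonyl group.

Now across the arrow. N6-C4 forms and S7-C8 breaks. C1-C4 drops to a single bond, C8-C1 rises to a double bond, and C9-S7 rises to a double bond. N6-C9 is drawn as a double bond on the product side. In `CC(=O)[C@H:4]([CH:1]=[C:8](C)C)[N:6]=[C:9]=[S:7]` the nitrogen N6 stands on C4, and the sulfur is bonded to C9 alone. The step drawn here, read from left to right, is a [3,3]-sigmatropic rearrangement of an allylic cyanate or thiocyanate to an isocyanate or isothiocyanate. At the saddle point the reacting atoms C4, C1, C8, S7, C9 and N6 form a ring. That saddle point is s-cis: the non-reacting carbonyl group on C4 has its oxygen on the same side of its bond to C4 as the double bond C1-C4.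

The saddle point and the minima on both sides were optimised at B3LYP-D3(BJ)/def2-SVP in the gas phase, and every other level here is a single point on those geometries. How high is the barrier at the geometry's own level? What do the other levels give on the same structures? How far apart do the numbers lie?

For these notes, unless the sentence names something else, read every energy as electronic energy at B3LYP-D3(BJ)/def2-SVP in the gas phase and every barrier as measured from the reactant at its lowest located minimum. The reference number is a barrier of 14.7 kcal/mol in electronic energy above the reactant at its lowest located minimum at B3LYP-D3(BJ)/def2-SVP in the gas phase. Keeping the basis set, next comes a barrier of 16.1 kcal/mol in electronic energy above the reactant at its lowest located minimum at B3LYP/def2-SVP//B3LYP-D3(BJ)/def2-SVP in the gas phase. Changing both functional and basis set, the third number is a barrier of 24.8 kcal/mol in electronic energy above the reactant at its lowest located minimum at ωB97M-V/def2-TZVP//B3LYP-D3(BJ)/def2-SVP in the gas phase.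

Now the reaction energies, in the same order of levels. The reference entry here is a reaction energy of -9.2 kcal/mol in electronic energy between the reactant and the product, each at its lowest located minimum at B3LYP-D3(BJ)/def2-SVP in the gas phase. Keeping the basis set, next comes a reaction energy of -11.0 kcal/mol in electronic energy between the reactant and the product, each at its lowest located minimum at B3LYP/def2-SVP//B3LYP-D3(BJ)/def2-SVP in the gas phase. The third entry is a reaction energy of -1.8 kcal/mol in electronic energy between the reactant and the product, each at its lowest located minimum at ωB97M-V/def2-TZVP//B3LYP-D3(BJ)/def2-SVP in the gas phase.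

Back to the barrier, and how far each level stands from the reference. At B3LYP-D3(BJ)/def2-SVP, in electronic energy, the D3(BJ) dispersion term lowers the barrier, counted from the reactant at its lowest located minimum, by 1.4 kcal/mol. Turning to the third level, with B3LYP-D3(BJ)/def2-SVP as the reference, ωB97M-V/def2-TZVP//B3LYP-D3(BJ)/def2-SVP gives a barrier, counted from the reactant at its lowest located minimum, that is 10.1 kcal/mol higher, in electronic energy in the gas phase.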